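Which bonds change in `[CH3:3][OH:1].COC[C:4](C1CCC1)=[O:5]>>[CH2:3]=[O:1].COC[C@@H:4](C1CCC1)[OH:5]`, and what do I allow for in the barrier of a next step of the same kind?

As drawn, from left to right, this step is an uncatalysed transfer of two hydrogens from an alcohol to a carbonyl group.

Two bonds have to be made, H3-C4 and H1-O5, and two have to be broken, H3-C3 and O1-H1. Take the two molecules in turn. The alcohol, `[CH3:3][OH:1]`, is methanol: C3 carries O1 and three hydrogens, one of which is H3, and O1 carries H1. C3 bears no other carbon, so this partner has no further substituent. The second molecule, `COC[C:4](=[O:5])C1CCC1`, is a ketone. Its carbonyl carbon C4 is double-bonded to O5 and bears two carbon groups. One is a cyclobutyl group, whose ring has four carbons. The other is a methoxymethyl group, a methylene joined to an ether oxygen that carries a methyl group. C4 bears no hydrogen, and neither does O5. H3 is the hydrogen that passes from carbon to carbon, and H1 is the one that passes from oxygen to oxygen. The cyclobutyl and methoxymethyl groups take part in none of the bonds that change.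

On the product side, C3-O1 rises to a double bond, which gives formaldehyde, `[CH2:3]=[O:1]`. C4-O5 drops to a single bond, which gives the secondary alcohol `COC[C@H:4]([OH:5])C1CCC1`. C4 now bears the former H3, and O5 now bears the former H1. With its four different groups, C4 is a stereocentre, and it is drawn here as one configuration.

Geometries from B3LYP-D3(BJ)/def2-SVP; on them electronic energies in the gas phase, barriers from the separated molecules. At B3LYP-D3(BJ)/def2-SVP this step's barrier is 20.6 kcal/mol, at B3LYP-D3(BJ)/def2-TZVP 26.5 kcal/mol: a move by +5.9 kcal/mol. Among the 75 steps of its class computed alike the median move is +5.4 kcal/mol; between +4.5 kcal/mol and +6.1 kcal/mol lie eight of ten: this step lies inside that span. The barrier at B3LYP-D3(BJ)/def2-SVP with the class's median added came within 0.9 kcal/mol of the barrier at B3LYP-D3(BJ)/def2-TZVP in eight of ten or more of these steps: allow for as much on a next step of the class. On this step itself 20.6 kcal/mol with the median added gives 26.0 kcal/mol, 0.5 kcal/mol from the 26.5 kcal/mol at B3LYP-D3(BJ)/def2-TZVP: within that allowance; taken as it is, the barrier at B3LYP-D3(BJ)/def2-SVP misses that at B3LYP-D3(BJ)/def2-TZVP by 5.9 kcal/mol; this step is itself among the 75 steps counted.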